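The forecaster in this case could see the structures, the bonds that change, the level of theory, the medium and the questions asked; it saw no number of the calculation. The step is drawn as `O=C/[CH:6]=[CH:5]/[O:3][CH2:1][C:7]#[CH:8]>>O=C[C@H:6]([CH:8]=[C:7]=[CH2:1])[CH:5]=[O:3]`. The step drawn here, read from left to right, is a propargyl Claisen-type [3,3]-sigmatropic rearrangement to an allene.

Read from the labels, the reactant is an open chain. C6 bears a formyl group and is joined by a double bond to C5. C5 carries O3, O3 carries the methylene carbon C1, and C1 is joined to the alkyne carbons C7 and C8, with C8 at the terminal position. The atoms C6, C5, O3, C1, C7 and C8 thus lie in one chain, and a bond between its two ends closes a ring. C6-C8 forms and O3-C1 breaks. C6-C5 drops to a single bond, and C5-O3 rises to a double bond, giving a carbonyl group at C5. C1-C7 rises to a double bond, and the triple bond C7-C8 becomes a double bond. In the product, C8, C7 and C1 make up an allene attached to C6, which also carries the two carbonyl groups.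

The forecaster pictured a single cyclic transition state with no intermediate. It reasoned that the formyl group on C6 would be conjugated with the enol ether double bond and that part of this stabilisation would be lost at the transition state, which should raise the barrier. The forecaster argued that the same group would draw electron density away from C6, the attacking carbon. That withdrawal should leave the forming bond C6-C8 rather long at the transition state and the breaking bond O3-C1 somewhat advanced. The forecaster reasoned that bending the linear alkyne would add to the barrier, and that the allene in the product would be less stabilised than an alkene. The forecaster concluded with a value for the barrier and a length for each of C6-C8 and O3-C1, and it judged that the transition state would be midway between reactant and product.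

In the calculation the reacting atoms form a ring of six atoms at the transition state. It is the s-trans case: the non-reacting carbonyl group on C6 has its oxygen on the side of its bond to C6 away from the double bond C6-C5. The saddle point has a single imaginary frequency of 453i cm-1. C6-C8 makes up 49% of the stretching of the two forming and breaking bonds in the imaginary mode, and O3-C1 makes up 51% of the stretching of the two forming and breaking bonds in the imaginary mode. Along the path the bonds change in one stage.

Now the geometry of the two bonds, beginning with the one that breaks. The carbon-oxygen bond has an O3-C1 distance of 1.43 Å at the reactant end of the path, and the saddle point has an O3-C1 distance of 1.89 Å at the transition state. The forecast of 1.95 Å for O3-C1 came out 0.06 Å too long, which counts as a hit. The carbon-carbon bond that closes the ring ends up with a C6-C8 distance of 1.52 Å at the product end of the path, and the saddle point has a C6-C8 distance of 2.23 Å at the transition state. The forecast of 2.25 Å for C6-C8 came out 0.02 Å too long, which counts as a hit.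

The next question concerns bond orders, and by bond order is meant the Wiberg bond order in the IAO basis, by charge the IAO charge, at B3LYP-D3(BJ)/def2-SVP. The optimised saddle point shows C6-C8 with a bond order of 0.30 at the transition state and O3-C1 with a bond order of 0.45. On the side of the ring with the formyl group, the computed structure has C5-O3 with a bond order of 1.44 and C6-C5 with a bond order of 1.41. On the propargyl side it has C1-C7 with a bond order of 1.40 and C7-C8 with a bond order of 2.45. Against the two ends of the path, C6-C8 stands at 30% of its change in bond order, and O3-C1 stands at 52% of its change in bond order. On average the two forming and breaking bonds stand at 41% of their change in bond order. The blind forecast that the transition state would be central holds: the transition state is central.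

The energies remain. Unless something else is named, an energy here is an electronic energy at ωB97M-V/def2-TZVP on geometries from B3LYP-D3(BJ)/def2-SVP in the gas phase, and a barrier is counted from the reactant at its lowest located minimum. For the overall change the calculation gives a reaction energy of -14.3 kcal/mol in electronic energy between the separate, relaxed molecules of the two sides at ωB97M-V/def2-TZVP//B3LYP-D3(BJ)/def2-SVP in the gas phase. The height of the saddle point comes to a barrier of 35.1 kcal/mol in electronic energy above the reactant at its lowest located minimum at ωB97M-V/def2-TZVP//B3LYP-D3(BJ)/def2-SVP in the gas phase. The blind forecast of 32.0 kcal/mol for the barrier in electronic energy above the reactant at its lowest located minimum at ωB97M-V/def2-TZVP//B3LYP-D3(BJ)/def2-SVP in the gas phase came out 3.1 kcal/mol too low.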